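`CC(C)=[C:6](N)/[C:8]([OH:4])=[CH:3]\N`

Student: From one aminated dienol, which bonds change in each of the two channels, and how high does each barrier stand?

Tutor: Look at the reactant as drawn, `C[C:7](C)=[C:6](N)/[C:8](O)=[CH:3]\N`. Four carbons form a chain: C7, C6, C8, C3. C7 carries two methyl groups and is doubly bonded to C6, which bears an amino group. C8 bears the hydroxyl group, with oxygen O4, and is doubly bonded to C3, which carries the second amino group and one hydrogen.

Now the fork. Channel 2 reads `C[C:7](C)=[C:6](N)/[C:8](O)=[CH:3]\N>>C[C:7]1(C)[C:6](N)=[C:8](O)[CH:3]1N`. The two ends of the chain join: C7-C3 forms, and a ring of four carbons results. In the drawing C6-C7 drops to a single bond, C8-C3 drops to a single bond, and C8-C6 rises to a double bond. Channel 1 reads `CC(C)=[C:6](N)/[C:8]([OH:4])=[CH:3]\N>>[H]/[O+:4]=[C-:8]\[CH:3](N)[C:6](N)=C(C)C`. Here C6-C3 forms and C8-C6 breaks, so the alkenyl group built on C6 sits on C3 in the product. C8 is left with only C3 and the hydroxyl oxygen as neighbours, and the drawing puts formal charges on O4 and C8. The reacting atoms make a ring of four at the saddle point of channel 2 and a ring of three at that of channel 1.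

What would one say from the structures alone? The forecaster reasoned that the ring closure changes only one heavy-atom connection and would need no charge separation. It reasoned that the cost of the small ring would be paid only partly at the saddle point. For the shift, the forecaster argued that a strong carbon-carbon bond is given up along with the conjugation of the diene. The forecaster pictured a three-centre arrangement with electron deficiency at C8, and it thought that the divalent-carbon product would sit high and pass its penalty on to the saddle point. The forecaster expected that channel 2 would have the markedly lower barrier.

Turn to the saddle points. A word on terms: bond orders are Wiberg bond orders in the IAO basis, at B3LYP-D3(BJ)/def2-SVP on the data set's geometries. For the ring closure the calculation gives C7-C3 at 2.32 Å at the transition state of channel 2, and C7-C3 has made 44% of its change in bond order. For the shift the calculation gives lengths of 1.80 Å for C6-C3 and 1.77 Å for C8-C6 at the transition state of channel 1. On how far each has come: C6-C3 has made 58% of its change in bond order, and C8-C6 has made 52% of its change in bond order. On the position of both saddle points: the transition state is central in both channels.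

Now the energies need a convention: unless something else is named, an energy here is an electronic energy at B3LYP-D3/TZVP in the gas phase, and a barrier is counted from the reactant as the data set optimised it on its own. The energies are the RGD1 data set's own, at B3LYP-D3/TZVP; the set assigned each saddle point to its reaction with a trained classifier and reports no path followed from any of them at a DFT level; bond orders and charges are ours, at B3LYP-D3(BJ)/def2-SVP on the data set's geometries. On the two barriers: the blind forecast that channel 2 would have the lower barrier holds: the barrier in electronic energy at B3LYP-D3/TZVP in the gas phase (above the reactant as the data set optimised it on its own) on channel 2, 42.4 kcal/mol, is lower than that on channel 1, 69.2 kcal/mol. The calculation finds that the barrier in electronic energy at B3LYP-D3/TZVP in the gas phase (above the reactant as the data set optimised it on its own) of channel 2 lies 26.8 kcal/mol below that of channel 1. As a verdict, channel 2 is favoured over channel 1, of the channels that the data set holds from this reactant. On the size of the gap: the blind forecast of 20.0 kcal/mol for the gap by which channel 2 would lie below the other, both barriers taken in electronic energy at B3LYP-D3/TZVP in the gas phase (above the reactant as the data set optimised it on its own), came out 6.8 kcal/mol too small. For the two product sides the calculation finds that the reaction energy in electronic energy at B3LYP-D3/TZVP in the gas phase (between the molecules of the two sides, each as the data set optimised it on its own) on channel 1, 42.7 kcal/mol, is higher than that on channel 2, 10.4 kcal/mol.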